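In `CO[C:1](=[O:3])[N-:8][N+:7]#[C:4]c1ccc(C(F)(F)F)cc1>>CO[c:1]1[o:3][c:4](-c2ccc(C(F)(F)F)cc2)[n:7][n:8]1` one new bond has to be made, C4-O3, and no bond is drawn as breaking outright. The other changes lie in how the bonds are drawn. On the left C4-N7 is a triple bond, C1-O3 is a double bond and N8-C1 is a single bond; N8 carries the negative charge and N7 the positive one. On the right the atoms C1, O3, C4, N7 and N8 stand in one five-membered ring with no formal charge. The aryl ring with its trifluoromethyl group stays on C4, and the methoxy group stays on C1. The step drawn here, read from left to right, is a ring closure of an N-acyl nitrile imine to a 1,3,4-oxadiazole. The ring closes through the carbonyl oxygen of the alkoxycarbonyl group on nitrogen, not through that group's alkoxy oxygen.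

Which geometries carry the numbers? The saddle point and the minima on both sides were optimised at B3LYP-D3(BJ)/def2-SVP, and every other level named below is a single point on those geometries.

That leaves two open questions. How high is the climb from the reactant to the saddle point at each level? And how far does each level stand from the value at the level of the geometries?

The climb at the level of the geometries comes first. The level is B3LYP-D3(BJ)/def2-SVP in the gas phase, the energies are given in electronic energy and a barrier is counted from the reactant at its lowest located minimum, unless something else is named. From the open-chain reactant to the saddle point, the calculation finds a 9.2 kcal/mol barrier in electronic energy above the reactant at its lowest located minimum at B3LYP-D3(BJ)/def2-SVP in the gas phase.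

What do the single points give for this same saddle point? The first yields a 10.5 kcal/mol barrier in electronic energy above the reactant at its lowest located minimum at B3LYP/def2-SVP//B3LYP-D3(BJ)/def2-SVP in the gas phase. The second yields a 9.5 kcal/mol barrier in electronic energy above the reactant at its lowest located minimum at PBE0-D3(BJ)/def2-SVP//B3LYP-D3(BJ)/def2-SVP in the gas phase. The third brings in a second basis set and yields an 8.6 kcal/mol barrier in electronic energy above the reactant at its lowest located minimum at ωB97X-D/def2-TZVP//B3LYP-D3(BJ)/def2-SVP in the gas phase.

Now the other end of the step, the oxadiazole against the open-chain reactant. Here the optimised structures give a reaction energy of -24.8 kcal/mol in electronic energy between the reactant and the product, each at its lowest located minimum at B3LYP-D3(BJ)/def2-SVP in the gas phase. The first single point gives a reaction energy of -24.0 kcal/mol in electronic energy between the reactant and the product, each at its lowest located minimum at B3LYP/def2-SVP//B3LYP-D3(BJ)/def2-SVP in the gas phase. Next stands a reaction energy of -29.2 kcal/mol in electronic energy between the reactant and the product, each at its lowest located minimum at PBE0-D3(BJ)/def2-SVP//B3LYP-D3(BJ)/def2-SVP in the gas phase. The last single point gives a reaction energy of -31.2 kcal/mol in electronic energy between the reactant and the product, each at its lowest located minimum at ωB97X-D/def2-TZVP//B3LYP-D3(BJ)/def2-SVP in the gas phase.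

How far does each barrier stand from the value at the level of the geometries? One term of that level can be split off at the start. At B3LYP-D3(BJ)/def2-SVP, in electronic energy, the D3(BJ) dispersion term lowers the barrier, counted from the reactant at its lowest located minimum, by 1.3 kcal/mol. The second single point comes next. From B3LYP-D3(BJ)/def2-SVP to PBE0-D3(BJ)/def2-SVP//B3LYP-D3(BJ)/def2-SVP the barrier, counted from the reactant at its lowest located minimum, moves by 0.3 kcal/mol: the two values count as about the same; both barriers are in electronic energy in the gas phase. The last single point is set against the same starting value. From B3LYP-D3(BJ)/def2-SVP to ωB97X-D/def2-TZVP//B3LYP-D3(BJ)/def2-SVP the barrier, counted from the reactant at its lowest located minimum, moves by 0.6 kcal/mol: the two values count as about the same; both barriers are in electronic energy in the gas phase.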